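`C[C:2](=O)[O:8]/[CH:6]=[CH:3]\[CH:7]=[N:1]\c1ccc(C#N)cc1>>C[C:2](=O)[N:1](c1ccc(C#N)cc1)/[CH:7]=[CH:3]\[CH:6]=[O:8]`

`C[C:2](=O)[O:8]/[CH:6]=[CH:3]\[CH:7]=[N:1]\c1cccc(Cl)c1>>C[C:2](=O)[N:1](c1cccc(Cl)c1)/[CH:7]=[CH:3]\[CH:6]=[O:8]`

The two reactions shown share their class: either one, taken from left to right as drawn, is a 1,5-shift of an acyl group from oxygen to nitrogen.

The 4-cyanophenyl member and the 3-chlorophenyl member differ in a single group: the aryl ring on N1, a 4-cyanophenyl group in the one and a 3-chlorophenyl group in the other. On the left-hand side of each reaction stands an open chain of three carbons, C6, C3 and C7, with O8 on C6 and N1 on C7. O8 carries an acetyl group through its carbonyl carbon C2, and N1 is the nitrogen of an imine. On the right-hand side stands an isomer of that molecule: the acetyl group sits on N1, which is now an amide nitrogen, and the chain ends in an aldehyde, with O8 on C6. The right-hand side has the new bond N1-C2, and O8-C2 is lost. Along the chain, C7-C3 rises to a double bond, C6-O8 rises to a double bond, N1-C7 drops to a single bond and C3-C6 drops to a single bond. On both sides the aryl ring is bonded directly to N1, an atom whose bonds change. Within the ring, the cyano group of the 4-cyanophenyl member stands para to the carbon attached to N1, and the chlorine of the 3-chlorophenyl member stands meta to it; neither stands on an atom whose bonds change, nor next to one.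

Which member has the lower, that is the more negative, reaction energy is said only for differences above 1.0 kcal/mol; neither the level nor the medium changes: each number is a reaction energy at B3LYP-D3(BJ)/def2-SVP in the gas phase; the structures of reactants and products were optimised once, at B3LYP-D3(BJ)/def2-SVP, and their harmonic frequencies come from that level too; a reaction energy is, for both members, the difference between the reactant and the product, each at its lowest located minimum, left-hand side subtracted from right-hand side; each free energy is that of ideal gases at 1 atm and 298.15 K.

In electronic energy the 4-cyanophenyl member shows a reaction energy of -2.4 kcal/mol, the 3-chlorophenyl member one of -1.5 kcal/mol; the two differ by 0.9 kcal/mol: too close to call.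

The 4-cyanophenyl member has a reaction energy of -1.6 kcal/mol in free energy, the 3-chlorophenyl member one of -0.5 kcal/mol, so that the 4-cyanophenyl member lies 1.1 kcal/mol lower.

Subtracting the 4-cyanophenyl member's reaction energy from the 3-chlorophenyl member's gives the energy of a formal exchange: the 3-chlorophenyl member's reaction forwards, the 4-cyanophenyl member's backwards.

On going from electronic energy to free energy the reaction energy of the 4-cyanophenyl member shifts by +0.8 kcal/mol, the one of the 3-chlorophenyl member by +1.0 kcal/mol; the difference reads +0.9 kcal/mol in electronic energy and +1.1 kcal/mol in free energy and so changes by 0.2 kcal/mol.

For 168 counted pairs from 147 reactions of the class, the median shift of a reaction energy is 1.5 kcal/mol in size, the median change of a difference 0.6 kcal/mol; eight in ten differences change by 1.1 kcal/mol or less; a lower member can be named in electronic energy in 107 pairs: in free energy the same member is lower in 98, the other in none, and the call is too close in 9; this pair is one of the pairs counted for the class.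

In the case of one more pair from this class, take the difference in free energy to be its value in electronic energy: within 1.1 kcal/mol of that value eight times out of ten; of the 107 ranked pairs the ranking survives in 98; one reaction energy alone shifts by 1.5 kcal/mol in the median, at least double the 0.6 kcal/mol of a difference; the counts compare one setting with the other and give no verdict on the harmonic treatment.

This pair's own difference changes by 0.2 kcal/mol between the two settings, within the rule's 1.1 kcal/mol; and a ranking is possible in free energy (the 4-cyanophenyl member lower) but not in electronic energy.

How often such an estimate holds was counted on some computed cases of the class; for further cases it may hold less often.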